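`CO[C:3](=[CH2:2])[O:1][CH2:8]/[CH:7]=[CH:9]/[Si](C)(C)C`

Student: How high is the barrier of this step, when one saddle point can be quoted as so many different numbers?

Tutor: Start with the drawing. C3 carries a methoxy group and O1, and it is double-bonded to C2, a bare methylene end. O1 leads on to C8, a methylene group joined to C7. C7 is double-bonded to C9, and C9 bears the trimethylsilyl group. Here is the reaction as drawn: `CO[C:3](=[CH2:2])[O:1][CH2:8]/[CH:7]=[CH:9]/[Si](C)(C)C>>CO[C:3]([CH2:2][C@H:9]([Si](C)(C)C)[CH:7]=[CH2:8])=[O:1]`.

As drawn, from left to right, this step is a Claisen-type [3,3]-sigmatropic rearrangement of an allyl vinyl or allyl aryl ether, sulfide or amine.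

C2-C9 forms and O1-C8 breaks, while C3-O1 rises to a double bond, C8-C7 rises to a double bond, C2-C3 drops to a single bond and C7-C9 drops to a single bond. At the transition state the reacting atoms form a ring of six atoms, a chair.

From the structures one would expect the step to trade a carbon-oxygen single bond and a carbon-carbon double bond for a carbon-carbon single bond and a carbon-oxygen double bond. The forecaster reasoned that forming the ester carbonyl should be strongly downhill. It thought that the lost conjugation and the terminal alkene would reduce that gain somewhat. The forecaster judged the move of silicon to an allylic carbon roughly neutral. For the barrier, the forecaster reasoned that the methoxy group on C3 should lower it by stabilising developing positive character at that carbon. The trimethylsilyl group on C9 was expected to raise it slightly.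

Now to your question. Unless the sentence names something else, read every energy as electronic energy at ωB97M-V/def2-TZVP on geometries from B3LYP-D3(BJ)/def2-SVP in the gas phase and every barrier as measured from the reactant at its lowest located minimum. The calculation gives a barrier of 24.6 kcal/mol in electronic energy above the reactant at its lowest located minimum at ωB97M-V/def2-TZVP//B3LYP-D3(BJ)/def2-SVP in the gas phase. The blind forecast of 26.0 kcal/mol for the barrier in electronic energy above the reactant at its lowest located minimum at ωB97M-V/def2-TZVP//B3LYP-D3(BJ)/def2-SVP in the gas phase was 1.4 kcal/mol too high, which counts as a hit.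

The same saddle point can now be read in other kinds of energy. The first stop on this ladder is a barrier of 23.2 kcal/mol in electronic energy with zero-point energy above the reactant at its lowest located minimum at ωB97M-V/def2-TZVP//B3LYP-D3(BJ)/def2-SVP in the gas phase. Next comes a barrier of 23.0 kcal/mol in enthalpy above the reactant at its lowest located minimum at ωB97M-V/def2-TZVP//B3LYP-D3(BJ)/def2-SVP in the gas phase.

The free energy of activation is the free-energy difference between the saddle point and the starting minimum, the quantity that enters the rate of a step. Its value here is a barrier of 24.2 kcal/mol in free energy (harmonic, 1 atm) above the reactant at its lowest located minimum at ωB97M-V/def2-TZVP//B3LYP-D3(BJ)/def2-SVP in the gas phase. Changing the treatment of the low modes leads to a barrier of 23.6 kcal/mol in free energy (low modes after Grimme, 1 atm) above the reactant at its lowest located minimum at ωB97M-V/def2-TZVP//B3LYP-D3(BJ)/def2-SVP in the gas phase. The standard state comes at the end, with a barrier of 24.2 kcal/mol in free energy (harmonic, 1 M) above the reactant at its lowest located minimum at ωB97M-V/def2-TZVP//B3LYP-D3(BJ)/def2-SVP in the gas phase and a barrier of 23.6 kcal/mol in free energy (low modes after Grimme, 1 M) above the reactant at its lowest located minimum at ωB97M-V/def2-TZVP//B3LYP-D3(BJ)/def2-SVP in the gas phase.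

Now keep the geometries and change the method. The barrier in electronic energy above the reactant at its lowest located minimum in the gas phase, always with the saddle point and the minima on both sides as optimised at B3LYP-D3(BJ)/def2-SVP, comes to 19.4 kcal/mol at B3LYP-D3(BJ)/def2-SVP, 21.2 kcal/mol at B3LYP/6-31G(d), 25.9 kcal/mol at M06-2X/def2-TZVP, 22.6 kcal/mol at PBE0-D3(BJ)/def2-SVP and 24.6 kcal/mol at ωB97M-V/def2-TZVP. Three of those values can also be read as shifts. With B3LYP-D3(BJ)/def2-SVP as the reference, B3LYP/6-31G(d)//B3LYP-D3(BJ)/def2-SVP gives a barrier, counted from the reactant at its lowest located minimum, that is 1.8 kcal/mol higher, in electronic energy in the gas phase. In the same way, with B3LYP-D3(BJ)/def2-SVP as the reference, PBE0-D3(BJ)/def2-SVP//B3LYP-D3(BJ)/def2-SVP gives a barrier, counted from the reactant at its lowest located minimum, that is 3.2 kcal/mol higher, in electronic energy in the gas phase. And for the third, with B3LYP-D3(BJ)/def2-SVP as the reference, M06-2X/def2-TZVP//B3LYP-D3(BJ)/def2-SVP gives a barrier, counted from the reactant at its lowest located minimum, that is 6.5 kcal/mol higher, in electronic energy in the gas phase.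

Where does the step lead? The path ends with a -38.0 kcal/mol reaction energy in electronic energy between the minima at the two ends of the path at ωB97M-V/def2-TZVP//B3LYP-D3(BJ)/def2-SVP in the gas phase. The same two ends show a -37.6 kcal/mol reaction energy in electronic energy between the minima at the two ends of the path at B3LYP-D3(BJ)/def2-SVP in the gas phase. The step also carries a -34.5 kcal/mol reaction energy in electronic energy between the reactant and the product, each at its lowest located minimum at ωB97M-V/def2-TZVP//B3LYP-D3(BJ)/def2-SVP in the gas phase. On the energy of the whole step, the blind forecast of -19.0 kcal/mol for the reaction energy in electronic energy between the reactant and the product, each at its lowest located minimum at ωB97M-V/def2-TZVP//B3LYP-D3(BJ)/def2-SVP in the gas phase was 15.5 kcal/mol too high.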